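`CC(C)[CH:6]=[C:1]=O.C[C:5]1=[CH:9]C1`

Student: How far does the computed barrier of this ring closure depend on the level at which it is evaluated?

Tutor: Let us begin with the bonds. Two new bonds are needed: C6-C5 forms and C1-C9 forms. The partners are `CC(C)[CH:6]=[C:1]=O` and `C[C:5]1=[CH:9]C1`. In the one, C6 carries the isopropyl group and is doubly bonded to C1, which is also doubly bonded to oxygen. In the other, C5 carries a methyl group and is doubly bonded to C9 within a three-membered ring. As the new bonds close, C6-C1 drops to a single bond and C9-C5 drops to a single bond. The product `CC(C)[C@@H:6]1[C:1](=O)[C@@H:9]2C[C@:5]12C` has a four-membered ring made of C6, C1, C9 and C5, with the carbonyl group still on C1 and the three-membered ring fused along C9-C5.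

The saddle point and the minima on both sides were optimised at B3LYP-D3(BJ)/def2-SVP, and every other level is a single point on those structures. A convention is needed at this stage: energies are given in electronic energy at B3LYP-D3(BJ)/def2-SVP in the gas phase, unless something else is named, and a barrier is counted from the separated molecules.

What does the dispersion term do to the barrier, and what does each change of level do?

On the dispersion question, at B3LYP-D3(BJ)/def2-SVP, in electronic energy, the D3(BJ) dispersion term lowers the barrier, counted from the separated molecules, by 5.4 kcal/mol.

Now the other levels, one basis set after another. Set against B3LYP-D3(BJ)/def2-SVP, M06-2X/6-31G(d)//B3LYP-D3(BJ)/def2-SVP raises the barrier, counted from the separated molecules, by 3.8 kcal/mol, both in electronic energy in the gas phase. With the next basis set, set against B3LYP-D3(BJ)/def2-SVP, M06-2X/6-311+G(d,p)//B3LYP-D3(BJ)/def2-SVP raises the barrier, counted from the separated molecules, by 5.0 kcal/mol, both in electronic energy in the gas phase. Then, set against B3LYP-D3(BJ)/def2-SVP, M06-2X/def2-TZVP//B3LYP-D3(BJ)/def2-SVP raises the barrier, counted from the separated molecules, by 6.3 kcal/mol, both in electronic energy in the gas phase. Finally, set against B3LYP-D3(BJ)/def2-SVP, ωB97X-D/def2-TZVP//B3LYP-D3(BJ)/def2-SVP raises the barrier, counted from the separated molecules, by 5.2 kcal/mol, both in electronic energy in the gas phase.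

How high, then, is the barrier itself at each level? The geometry's own level gives a 10.9 kcal/mol barrier in electronic energy above the separated molecules at B3LYP-D3(BJ)/def2-SVP in the gas phase. Leaving out the dispersion term, one finds a 16.3 kcal/mol barrier in electronic energy above the separated molecules at B3LYP/def2-SVP//B3LYP-D3(BJ)/def2-SVP in the gas phase. The single points then yield a 14.7 kcal/mol barrier in electronic energy above the separated molecules at M06-2X/6-31G(d)//B3LYP-D3(BJ)/def2-SVP in the gas phase. Next comes a 15.9 kcal/mol barrier in electronic energy above the separated molecules at M06-2X/6-311+G(d,p)//B3LYP-D3(BJ)/def2-SVP in the gas phase. After that stands a 17.2 kcal/mol barrier in electronic energy above the separated molecules at M06-2X/def2-TZVP//B3LYP-D3(BJ)/def2-SVP in the gas phase. The series of levels ends with a 16.1 kcal/mol barrier in electronic energy above the separated molecules at ωB97X-D/def2-TZVP//B3LYP-D3(BJ)/def2-SVP in the gas phase.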